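The nitrile ylide `[CH2-:4][N+:9]#[C:7]C` has a methyl group on C7 and a bare methylene end at C4, with N9 between them. The alkene `[CH2:8]=[C:2](C)C1CCC1` has a methyl group and a cyclobutyl group on C2, and C8 is its unsubstituted methylene end. The second alkene, `C=C(C)CC(=O)OC`, has the same two ends, with a (methoxycarbonyl)methyl group in place of the cyclobutyl group. The cyclobutyl member is drawn as `C[C:7]#[N+:9][CH2-:4].C[C:2](C1CCC1)=[CH2:8]>>C[C:7]1=[N:9][CH2:4][CH2:8][C@@:2]1(C)C1CCC1`. In both members C7-C2 forms, C4-C8 forms, C7-N9 drops from a triple to a double bond and C2-C8 drops to a single bond. The one change sits directly on C2, an atom that gains a bond; in the (methoxycarbonyl)methyl group a methylene stands between C2 and the ester.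

The forecaster reasoned that the ylide would supply the electrons and that a lower empty orbital on the alkene should speed the reaction. It reasoned that the ester should withdraw density from C2 and C8 through the methylene. The forecaster expected the flexible chain to turn away from the incoming C7. It expected the cyclobutyl group to donate density and to push the empty orbital up, and its ring carbon on C2 should stand close to the forming C7-C2 bond. The forecaster concluded that the (methoxycarbonyl)methyl member would have the lower barrier, and it judged that the intervening methylene should mute the difference.

The level is ωB97M-V/def2-TZVP//B3LYP-D3(BJ)/def2-SVP in the gas phase, the energies are given in electronic energy and a barrier is counted from the separated molecules, unless something else is named. The blind forecast that the (methoxycarbonyl)methyl member would have the lower barrier holds: the barrier in electronic energy above the separated molecules at ωB97M-V/def2-TZVP//B3LYP-D3(BJ)/def2-SVP in the gas phase for the (methoxycarbonyl)methyl member, 5.8 kcal/mol, is lower than that for the cyclobutyl member, 8.2 kcal/mol. On the size of the gap, the blind forecast of 2.0 kcal/mol for the gap by which the (methoxycarbonyl)methyl member would lie below the other, both barriers taken in electronic energy above the separated molecules at ωB97M-V/def2-TZVP//B3LYP-D3(BJ)/def2-SVP in the gas phase, came out 0.4 kcal/mol too small, which counts as a hit. In the calculation, the barrier in electronic energy above the separated molecules at ωB97M-V/def2-TZVP//B3LYP-D3(BJ)/def2-SVP in the gas phase of the cyclobutyl member lies 2.4 kcal/mol above that of the (methoxycarbonyl)methyl member.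

Charges are IAO charges and bond orders are Wiberg bond orders in the IAO basis, at B3LYP-D3(BJ)/def2-SVP. The bond to ask about is C7-C2, on the carbon that bears the changed group, set beside C4-C8 at the two methylene ends. C4-C8 and C7-C2 are about equally far along at the transition state of the cyclobutyl member, and C4-C8 and C7-C2 are about equally far along at the transition state of the (methoxycarbonyl)methyl member. On the position of the saddle point along the path, the transition state is early in both members. The two members are about the same in the mean share of their change in bond order that the two forming bonds have made, the charge on C7, the charge on C4, the charge on C2, the charge on C8 and the synchronicity, all at the transition state. The step ends in the rings of `CC1=NCC[C@@]1(C)C1CCC1` and `COC(=O)C[C@]1(C)CCN=C1C`, and the reaction energy in electronic energy between the separate, relaxed molecules of the two sides at ωB97M-V/def2-TZVP//B3LYP-D3(BJ)/def2-SVP in the gas phase for the (methoxycarbonyl)methyl member, -77.1 kcal/mol, and that for the cyclobutyl member, -76.6 kcal/mol, are about the same. For comparison, the barrier in electronic energy above the separated molecules at B3LYP-D3(BJ)/def2-SVP in the gas phase for the (methoxycarbonyl)methyl member, 2.0 kcal/mol, is lower than that for the cyclobutyl member, 5.1 kcal/mol.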